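The azide `FC(F)(F)c1ccc([N:2]=[N+:9]=[N-:1])cc1` carries a phenyl ring on N2, with the trifluoromethyl group on the ring carbon opposite the azide. N9 is the central atom and bears the formal positive charge, while the terminal N1 bears the formal negative charge and has no substituent. The alkyne `c1cc([C:4]#[CH:5])co1` has a furan ring on C4, joined through a ring carbon one atom removed from the ring oxygen, and C5 bears only hydrogen. Each reactant thus offers one substituted end and one unsubstituted end, and there are two ways of pairing them.

In one pairing the substituted carbon meets the substituted nitrogen: `FC(F)(F)c1ccc([N:2]=[N+:9]=[N-:1])cc1.c1cc([C:4]#[CH:5])co1>>FC(F)(F)c1ccc(-[n:2]2[n:9][n:1][cH:5][c:4]2-c2ccoc2)cc1`. N2-C4 and N1-C5 form, and the product `FC(F)(F)c1ccc(-n2nncc2-c2ccoc2)cc1` has the phenyl ring and the furan ring on neighbouring ring atoms. In the other pairing the substituted carbon meets the terminal nitrogen: `FC(F)(F)c1ccc([N:2]=[N+:9]=[N-:1])cc1.c1cc([C:4]#[CH:5])co1>>FC(F)(F)c1ccc(-[n:2]2[n:9][n:1][c:4](-c3ccoc3)[cH:5]2)cc1`. N2-C5 and N1-C4 form, and in the product `FC(F)(F)c1ccc(-[n:2]2[cH:5][c:4](-c3ccoc3)[n:1][n:9]2)cc1` the C5 atom, bearing hydrogen, stands between the two atoms that carry the rings. Each path closes a ring of N2, N9, N1, C4 and C5.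

The trifluoromethyl group should leave the azide poor in electrons, and the forecaster reasoned that the alkyne would donate into it. The forecaster expected the accepting orbital to be concentrated on N1 and the donating orbital on C5, and it reasoned that matching these lobes would favour the pairing of N1 with C5. The furan ring should also help carry positive character at C4 as N2 approaches. The two rings would come near each other on that path, and the forecaster judged that this penalty would be small for a compact furan ring. The forecaster expected that the path forming N1-C5 and N2-C4 would have the lower barrier.

What follows is electronic energy at ωB97M-V/def2-TZVP on geometries from B3LYP-D3(BJ)/def2-SVP in the gas phase, with each barrier counted from the separated molecules, wherever nothing else is named. The blind forecast that the substituted carbon at substituted nitrogen path would have the lower barrier does not hold: the barrier in electronic energy above the separated molecules at ωB97M-V/def2-TZVP//B3LYP-D3(BJ)/def2-SVP in the gas phase on the substituted carbon at substituted nitrogen path, 19.3 kcal/mol, and that on the substituted carbon at terminal nitrogen path, 19.9 kcal/mol, are about the same.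

The structures of the two saddle points come next, and two bonds form on each path. N2-C4 at the transition state of the substituted carbon at substituted nitrogen path, 2.34 Å, is longer than N1-C5, 2.05 Å. By bond order is meant the Wiberg bond order in the IAO basis, at B3LYP-D3(BJ)/def2-SVP. On average the two forming bonds stand at 22% of their change in bond order at the transition state of the substituted carbon at substituted nitrogen path.

Turning the alkyne end for end brings C5 to N2 and C4 to N1. N2-C5 at the transition state of the substituted carbon at terminal nitrogen path, 2.20 Å, and N1-C4, 2.18 Å, are about the same. N1-C4 and N2-C5 are about equally far along at the transition state of the substituted carbon at terminal nitrogen path. On average the two forming bonds stand at 22% of their change in bond order at the transition state of the substituted carbon at terminal nitrogen path. The transition state is early in both paths.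

With both saddle points described, the two barriers can be set against each other from their common zero. The barrier in electronic energy above the separated molecules at ωB97M-V/def2-TZVP//B3LYP-D3(BJ)/def2-SVP in the gas phase of the substituted carbon at terminal nitrogen path and that of the substituted carbon at substituted nitrogen path lie 0.6 kcal/mol apart, which counts as about the same. The substituted carbon at substituted nitrogen path and the substituted carbon at terminal nitrogen path lie too close to name a winner.

The two saddle points can also be compared by how evenly each pair of new bonds has formed. Across the two paths, the synchronicity at the transition state of the substituted carbon at substituted nitrogen path, 0.77, is smaller than that at the transition state of the substituted carbon at terminal nitrogen path, 0.98. Turning from the saddle points to the products, the reaction energy in electronic energy between the separate, relaxed molecules of the two sides at ωB97M-V/def2-TZVP//B3LYP-D3(BJ)/def2-SVP in the gas phase on the substituted carbon at substituted nitrogen path, -70.3 kcal/mol, and that on the substituted carbon at terminal nitrogen path, -71.3 kcal/mol, are about the same.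

One further pair of barriers belongs to the method that supplied the geometries. The barrier in electronic energy above the separated molecules at B3LYP-D3(BJ)/def2-SVP in the gas phase on the substituted carbon at terminal nitrogen path, 14.0 kcal/mol, is higher than that on the substituted carbon at substituted nitrogen path, 12.8 kcal/mol.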